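On the left of `CC(=O)[N:1]=[S@:5](c1ccccc1)[CH2:7][C:2](Cl)=[CH2:4]>>CC(=O)[N:1]([CH2:4][C:2](Cl)=[CH2:7])[S:5]c1ccccc1`, N1 carries an acetyl group, S5 carries a phenyl ring, and C2, two atoms along the chain from S5, carries a chlorine atom.

As drawn, from left to right, this step is a [2,3] rearrangement of an allyl sulfilimine to an N-allyl sulfenamide.

What is the molecule on the left? The reactant `[CH2:4]=[C:2](Cl)[CH2:7][S@:5](=[N:1]C(C)=O)c1ccccc1` has a double bond from S5 to N1 and a single bond from S5 to the methylene carbon C7. C7 is bonded to C2, and C2 is double-bonded to the terminal methylene carbon C4. The three carbons form an allyl chain, and it hangs from sulfur by C7.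

What is the molecule on the right? The product `[CH2:7]=[C:2](Cl)[CH2:4][N:1]([S:5]c1ccccc1)C(C)=O` has three single bonds at N1: to the acetyl carbon, to S5 and to C4. The allyl chain hangs from nitrogen by C4, and C7 is the terminal methylene carbon.

Which bonds are new, and which are gone? C4-N1 forms, and C7-S5 breaks. Between nitrogen and sulfur, the bond is drawn double on the left and single on the right.

What becomes of the alkene? C4-C2 drops to a single bond, and C2-C7 rises to a double bond.

What sits at the reacting atoms? At the new bond, C4 has two hydrogens and C2 as its other partners. At the lost bond, C7 has two hydrogens and C2 as its other partners, and S5 ends up with two partners, N1 and the phenyl ring.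

Both levels are run on one set of geometries, from B3LYP-D3(BJ)/def2-SVP; the comparison is of electronic energies in the gas phase; each reaction energy is taken between the reactant and the product, each at its lowest located minimum. This step's reaction energy reads -31.6 kcal/mol at B3LYP-D3(BJ)/def2-SVP and -24.1 kcal/mol at ωB97M-V/def2-TZVP: a shift of +7.5 kcal/mol. Within the class, over 70 counted steps, the same change of level shifts the reaction energy by +6.8 kcal/mol in the median, by +5.8 kcal/mol to +8.2 kcal/mol in eight of ten; this step is among those counted and lies inside that span. On a further step of the class, the class's rule gives that step's reaction energy at ωB97M-V/def2-TZVP as the one at B3LYP-D3(BJ)/def2-SVP plus 6.8 kcal/mol, with a margin of 1.4 kcal/mol (how far that span reaches from its median); that margin is on the change of level alone. Applied to this step, the rule turns -31.6 kcal/mol into -24.8 kcal/mol (plus 6.8 kcal/mol), against -24.1 kcal/mol at ωB97M-V/def2-TZVP; the two values lie 0.7 kcal/mol apart, inside the margin; taken over unchanged, the value at B3LYP-D3(BJ)/def2-SVP would lie 7.5 kcal/mol from the one at ωB97M-V/def2-TZVP.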